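`CC[C:7]#[N+:3][CH2-:5].CC[C:8]#[CH:2]>>CC[C:7]1=[N:3][CH2:5][CH:2]=[C:8]1CC`

`CC[C:7]#[N+:3][CH2-:5].CCO[C:8]#[CH:2]>>CCO[C:8]1=[CH:2][CH2:5][N:3]=[C:7]1CC`

Read from left to right, both reactions drawn here are of one class: each is a 1,3-dipolar cycloaddition of a nitrile ylide to an alkyne.

Same in both: the nitrile ylide `[CH2-:5][N+:3]#[C:7]CC`, whose carbon C7 carries an ethyl group and is triple-bonded to the positively charged nitrogen N3, and N3 in turn carries the methylene carbon C5 with the formal negative charge. Also the same: the partner is a terminal alkyne, with a hydrogen on C2 and a substituent on C8. Two bonds form in each reaction, C7-C8 and C5-C2, and no bond breaks. C8-C2 is drawn triple in the alkyne and double in the product; the carbon-nitrogen triple bond of the ylide is drawn double in the product too. The ethyl member pairs the ylide with the alkyne `[CH:2]#[C:8]CC`, where an ethyl group sits on C8 through carbon. The ethoxy member pairs it with `[CH:2]#[C:8]OCC`, where an ethoxy group sits on C8 through oxygen. That is the one change, and it sits directly on an atom that gains a new bond. Each product is a five-membered ring holding one nitrogen. Product of the ethyl member: `CC[C:8]1=[CH:2][CH2:5][N:3]=[C:7]1CC`, with ethyl groups on both C7 and C8. Product of the ethoxy member: `CCO[C:8]1=[CH:2][CH2:5][N:3]=[C:7]1CC`, with the ethyl group on C7 and the ethoxy group on C8.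

Gaps of 1.0 kcal/mol or less are left uncalled; either member's barrier starts from the separated molecules; the geometries come from the gas phase for both media; all barriers here are electronic energies from one level, B3LYP-D3(BJ)/def2-SVP.

In the gas phase one finds a barrier of 6.1 kcal/mol for the ethyl member and of 4.5 kcal/mol for the ethoxy member: the two lie 1.6 kcal/mol apart, and the ethoxy member has the lower barrier.

The barriers in a conductor-like polarizable continuum model of toluene are 7.1 kcal/mol for the ethyl member and 5.5 kcal/mol for the ethoxy member: the two lie 1.6 kcal/mol apart, and the ethoxy member has the lower barrier.

Going from the gas phase to the conductor-like model of toluene, the barrier of the ethyl member moves by +1.0 kcal/mol, that of the ethoxy member by +1.0 kcal/mol; the gap, the ethoxy member's barrier less the ethyl member's, stays at -1.6 kcal/mol: unchanged to the tenth.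

For the 242 pairs counted in this class, which 245 reactions make up, barriers move by 1.0 kcal/mol in the median, gaps by 0.2 kcal/mol, each taken without its sign; in eight of ten pairs the gap moves by 0.5 kcal/mol at most; of the 167 pairs whose gap is called in the gas phase, the order in the conductor-like model of toluene is the same in 159, the reverse in none and too close to call in 8; this pair is one of those counted.

Where a further pair of the class comes in, take the gap in the gas phase as the estimate of the gap in the conductor-like model of toluene, usually to within 0.5 kcal/mol; the barriers themselves move at least twice as far: 1.0 kcal/mol in the median against 0.2 kcal/mol; none of these numbers says how accurate the continuum model is.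

For this pair the gap's move is 0.0 kcal/mol: within the 0.5 kcal/mol that covers eight cases of ten; the pair's order holds: the ethoxy member has the lower barrier in the gas phase and in the conductor-like model of toluene.

How often such an estimate holds was counted on some computed cases of the class; for further cases it may hold less often.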